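The reaction `COC(=O)[C@:8]12[C@@H](C)[C@H](C=O)[C@H:5]([CH:7]=[CH:2]1)[O:9][C:4]2=O>>COC(=O)[C:8]1=[CH:2][CH:7]=[CH:5][C@@H](C=O)[C@@H]1C.O=[C:4]=[O:9]` starts from a bicyclic lactone whose two bridgeheads are the reacting carbons C8 and C5. C8 carries a methyl ester group, and C5 carries a hydrogen. Next to C8 stands a ring carbon bearing a methyl group and a hydrogen; next to C5 stands a ring carbon bearing a formyl group and a hydrogen, and these two ring carbons are bonded to each other. As drawn, from left to right, this step is a retro-Diels-Alder loss of carbon dioxide from the bicyclic adduct of a 2-pyrone and an alkene. Three bridges of two atoms each join C8 to C5. One is the saturated bridge of those two ring carbons. The second is the alkene C2-C7, with C2 bonded to C8 and C7 bonded to C5; each alkene carbon bears one hydrogen. The third is the lactone bridge: C4 is bonded to C8, carries a carbonyl oxygen and is bonded to the ring oxygen O9, which is bonded to C5. Two bonds break, C8-C4 and C5-O9, and the lactone bridge leaves as carbon dioxide, `O=[C:4]=[O:9]`, in which O9-C4 rises to a double bond. The remaining six-membered ring is the cyclohexadiene `COC(=O)[C:8]1=[CH:2][CH:7]=[CH:5][C@@H](C=O)[C@@H]1C`: C8-C2 rises to a double bond, C7-C5 rises to a double bond, and C2-C7 drops to a single bond. C8 now bears the ester group on a double bond, and C5 is an alkene carbon bearing one hydrogen. Electronic energies in the gas phase, barriers from the reactant at its lowest located minimum; both levels on geometries from B3LYP-D3(BJ)/def2-SVP. This step's barrier is 37.7 kcal/mol at M06-2X/def2-TZVP and 37.4 kcal/mol at ωB97M-V/def2-TZVP: it moves by -0.3 kcal/mol. That move has a median of -0.5 kcal/mol in its class (244 steps computed alike) and runs from -0.7 kcal/mol to -0.2 kcal/mol in eight of ten: this step lies inside that span. For a next step computed alike expect the barrier at ωB97M-V/def2-TZVP within 0.3 kcal/mol of its barrier at M06-2X/def2-TZVP plus the class's median: eight of ten or more of the counted steps lay inside. This step's own barriers, 37.7 kcal/mol at M06-2X/def2-TZVP and 37.4 kcal/mol at ωB97M-V/def2-TZVP, differ by 0.3 kcal/mol; the sum with the median, 37.2 kcal/mol, is 0.2 kcal/mol off, within the allowance. The 244 steps counted include this step.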